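To get from left to right in `C=CC[N+:7](=[CH2:8])[O-:3].O=C[CH:6]=[CH2:4]>>C=CC[N:7]1[CH2:8][CH2:4][C@H:6](C=O)[O:3]1`, I have to make C8-C4 and O3-C6, while C8-N7 and C4-C6 each drop to a single bond. N7-O3 is drawn single on both sides of the arrow. Nothing leaves: every atom of both partners ends up in one molecule.

On the left stands the nitrone `C=CC[N+:7](=[CH2:8])[O-:3]`, with a double bond from N7 to the methylene carbon C8, a formal plus on N7 and a formal minus on O3. O3 and C8 are the two ends of a three-atom unit with N7 in the middle. Its partner is acrolein `[CH2:4]=[CH:6]C=O`, whose alkene has two different ends: C4 is the bare methylene, and C6 carries the formyl group. The alkene can meet the three-atom unit either way round. As drawn, C8 goes to C4 and O3 goes to C6, which puts the ring oxygen on the carbon bearing the aldehyde.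

The product `C=CC[N:7]1[CH2:8][CH2:4][C@H:6](C=O)[O:3]1` has a five-membered ring made of N7, C8, C4, C6 and O3, with neither formal charge left. C6 is now a stereocentre, bearing hydrogen, the formyl group, O3 and C4. The allyl group on N7 has its own carbon-carbon double bond, which takes no part and comes through as drawn, like the carbon-oxygen double bond of the aldehyde.

The calculation treats all this as a single step with one transition state, in which the reacting atoms form a ring of five atoms; its shape is exo, with acrolein's carbonyl group s-cis to the reacting C4-C6 double bond. How high is that saddle point?

Energies are electronic, at B3LYP-D3(BJ)/def2-SVP; the barrier is counted from the complex of the two partners; each number in a solvent rests on single points at the gas-phase geometries and is set against the gas phase; 0.5 kcal/mol or less counts as about the same. The calculation gives this step a barrier of 8.6 kcal/mol in the gas phase. The new bond C8-C4 joins the two methylene ends of the partners. With the conductor-like model, acetonitrile lowers the barrier by 0.4 kcal/mol; toluene lowers it by 0.2 kcal/mol: both count as about the same as in the gas phase. The new bond O3-C6 links the oxygen of one partner to the formyl-bearing carbon of the other. With SMD, acetonitrile lowers the barrier by 1.1 kcal/mol; toluene lowers it by 0.6 kcal/mol. For acetonitrile SMD leaves the barrier 0.7 kcal/mol below the conductor-like model's, the larger of the two gaps between the models. By charge is meant the IAO charge. The labelled atoms are O3, N7 and C8 of the nitrone and C4 and C6 of the alkene: C8-C4 and O3-C6 form, C8-N7 and C4-C6 each drop to a single bond, and N7-O3 is drawn single on both sides. At the transition state the labelled atoms bear 0.19 e less charge, signs aside, than at the reactant end of the path. Of every 100 steps computed alike whose labelled atoms bear over 0.10 e less charge, signs aside, at the transition state, acetonitrile in the conductor-like model lowers the barrier in 31, leaves it about the same in 36 and raises it in 33: this step is one of the 36 with about the same barrier; in SMD acetonitrile lowers this step's barrier.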